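Here is case A, the first of your three: `c1(-c2c(c3ccccc3[nH]2)[C:5]([c:6]2[c:2](-[c:1]3[c:4](Cl)cc(c[cH:7]3)Cl)[nH:8]c3c2cccc3)=C)c(Cl)cc(Cl)cc1` Begin at the terminal methylene carbon and step to C5, the alkene carbon that carries two indole units. The far indole has its own dichlorinated benzene ring, and we can leave it aside for now. From C5 go into the five-membered ring of the nearer indole at C6, then on to C2, whose neighbour C1 belongs to a benzene ring. The bond C2-C1 is your axis. Both energies and geometries were produced by the neural network potential OrbMol v2. Around C2-C1 of case A, C4 bears a chlorine, C7 bears a hydrogen, C6 bears an alkene or imine carbon and N8 bears a hydrogen. At the top of the barrier C6 of case A faces C7 and N8 faces C4. The twist of one ring against the other of case A moves from about 35° through 10° at the top of the barrier to about 55°. Where C6 of case A passes C7, C5···H7 closes to 2.29 Å at the top of the barrier.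

Case B comes next: `[c:14]1(/[CH:12]=C/CCCN2CCC[C@H](C2)C(=O)O)ccc[cH:15][c:11]1-[c:10]1[c:9](ccc[cH:17]1)F` Start at the carboxylic acid on the six-membered piperidine ring and cross that ring to its nitrogen. A chain of three methylene groups leaves the nitrogen and ends at an alkene, whose far carbon C12 is bonded to C14 of a benzene ring. Step from C14 to C11, and the bond C11-C10 carries you into a second benzene ring. Next to the axis of case B, C9 bears a fluorine, C17 bears a hydrogen, C14 bears an alkene or imine carbon and C15 bears a hydrogen. At the top of the barrier C14 of case B faces C17 and C15 faces C9. The twist of one ring against the other of case B goes from about 60° in the starting form to 3° at the top of the barrier and to about 55° in the final form. On the edge where C14 of case B faces C17, the closest contact at the top of the barrier is H12···H17 at 2.05 Å. C12-C14 of case B turns as well on the way.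

Last is case C: `[c:19]1(-[c:26]2[cH:23]ccc[c:25]2Br)[c:21](ccc[cH:24]1)/[CH:18]=N/Nc1c(cncc1Cl)Cl` Begin on the pyridine ring, at the carbon that lies between its two chlorine-bearing carbons. From there an amine nitrogen leads to an imine nitrogen and on to C18, which is bonded to C21 of a benzene ring. C21 neighbours C19, and C19-C26 reaches the second benzene ring. Next to the axis of case C, C25 bears a bromine, C23 bears a hydrogen, C21 bears an alkene or imine carbon and C24 bears a hydrogen. At the top of the barrier C21 of case C faces C23 and C24 faces C25. The twist about C19-C26 of case C is about 70° in the starting form, 5° at the top of the barrier and about 70° in the final form. Where C21 of case C passes C23, H18···H23 closes to 2.02 Å at the top of the barrier. A turn about C18-C21 of case C comes with the motion.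

Each shows a turn about the bond between two aromatic rings, by way of the flat form. Set the four neighbours of each axis side by side before reading on. How do the three barriers rank?

Barriers count from the starting minimum, as gas-phase electronic energy. First comes a climb of 5.2 kcal/mol to the saddle point for case A, and after it comes a climb of 15.2 kcal/mol to the saddle point for case B. Last comes a barrier of 21.6 kcal/mol for case C. A single starting conformer stands behind each barrier. The end of case A lies 3.2 kcal/mol above the start. The barriers rise in the order case A, case B, case C. Counted from the start, the final form of case B is 3.7 kcal/mol higher. These molecules differ in more than the groups next to the axis. The end minus the start of case C comes to 0.3 kcal/mol, and the two count as level. Each molecule has a single computed transition state here, and more may exist. Now hold the three drawings beside these figures and walk each axis again, one neighbour at a time. The potential mimics ωB97M-V with def2-TZVPD.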